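A: For this chloroalkyne and the chain of three nitrogens, which number is "the barrier"?

B: Begin with the drawing: `C/[N:7]=[N+:9](\C)[N-:2]c1ccccc1.Cl[C:3]#[CH:5]>>C[N:7]1[N:9](C)[N:2](c2ccccc2)[C:3](Cl)=[CH:5]1`. In the chain, N2 carries the phenyl ring and the negative formal charge, N9 in the middle carries a methyl group and the positive formal charge, and N7 at the other end carries another methyl group. On the alkyne, C3 bears the chlorine and C5 bears a hydrogen. Two bonds form, N7-C5 and N2-C3, while N7-N9 drops to a single bond and C3-C5 drops from a triple to a double bond. The product is a ring of five atoms, three nitrogens and two carbons.

The step drawn here, read from left to right, is a 1,3-dipolar cycloaddition of an azimine to an alkyne.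

How high is the saddle point between these two ends? And how far does that height move from one kind of energy to the next? One saddle point can be quoted as several numbers, all correct, so we take them one at a time. For a reference, what follows is electronic energy at ωB97M-V/def2-TZVP on geometries from B3LYP-D3(BJ)/def2-SVP in the gas phase wherever nothing else is named, with each barrier counted from the separated molecules. On that reference the step has a barrier in electronic energy above the separated molecules at ωB97M-V/def2-TZVP//B3LYP-D3(BJ)/def2-SVP in the gas phase that comes to 15.7 kcal/mol.

Now bring in the vibrations, one correction at a time. The zero-point correction brings a barrier in electronic energy with zero-point energy above the separated molecules at ωB97M-V/def2-TZVP//B3LYP-D3(BJ)/def2-SVP in the gas phase that comes to 16.4 kcal/mol. Next, the move to enthalpy gives a barrier in enthalpy above the separated molecules at ωB97M-V/def2-TZVP//B3LYP-D3(BJ)/def2-SVP in the gas phase that comes to 15.8 kcal/mol. Free energy is the next kind, and there the step has a barrier in free energy (harmonic, 1 atm) above the separated molecules at ωB97M-V/def2-TZVP//B3LYP-D3(BJ)/def2-SVP in the gas phase that comes to 27.8 kcal/mol. What does that move to free energy amount to on its own? Going from electronic energy to free energy (harmonic, 1 atm) at B3LYP-D3(BJ)/def2-SVP in the gas phase raises the barrier, counted from the separated molecules, by 12.1 kcal/mol.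

One more choice concerns the soft vibrations. The treatment of low modes after Grimme places the entropy of each vibration between that of a harmonic oscillator and that of a free rotor, closer to the rotor the softer the vibration, while zero-point energy and enthalpy stay harmonic. That treatment gives a barrier in free energy (low modes after Grimme, 1 atm) above the separated molecules at ωB97M-V/def2-TZVP//B3LYP-D3(BJ)/def2-SVP in the gas phase that comes to 28.2 kcal/mol.

The remaining choice is the standard state. For harmonic modes, the other standard state brings a barrier in free energy (harmonic, 1 M) above the separated molecules at ωB97M-V/def2-TZVP//B3LYP-D3(BJ)/def2-SVP in the gas phase that comes to 25.9 kcal/mol. For the low modes after Grimme, it brings a barrier in free energy (low modes after Grimme, 1 M) above the separated molecules at ωB97M-V/def2-TZVP//B3LYP-D3(BJ)/def2-SVP in the gas phase that comes to 26.3 kcal/mol.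

Where does the step lead? The path shows a -47.2 kcal/mol reaction energy in electronic energy between the minima at the two ends of the path at B3LYP-D3(BJ)/def2-SVP in the gas phase. The same path shows a -50.1 kcal/mol reaction energy in electronic energy between the minima at the two ends of the path at ωB97M-V/def2-TZVP//B3LYP-D3(BJ)/def2-SVP in the gas phase.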